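As drawn, `O=C(c1cccc([C:5]#[N+:2][S-:8])c1)C(F)(F)F.C[CH:6]=[CH2:9]>>C[C@H:6]1[S:8][N:2]=[C:5](c2cccc(C(=O)C(F)(F)F)c2)[CH2:9]1` places an aryl ring on C5 and a methyl group on C6, while C9 is a methylene end and S8 carries no group at all. As drawn, from left to right, this step is a 1,3-dipolar cycloaddition of a nitrile sulfide to an alkene. The left side holds two molecules. One is `O=C(c1cccc([C:5]#[N+:2][S-:8])c1)C(F)(F)F`, a benzene ring with two substituents in a meta relationship: a trifluoroacetyl group and the chain of C5, N2 and S8. In that chain C5-N2 is drawn as a triple bond, N2 bears a formal positive charge and S8 a formal negative charge. The other is propene, `C[CH:6]=[CH2:9]`, whose double bond joins C6 and C9. The right side holds one molecule, `C[C@H:6]1[S:8][N:2]=[C:5](c2cccc(C(=O)C(F)(F)F)c2)[CH2:9]1`, built on a five-membered ring of one sulfur, one nitrogen and three carbon atoms. Two bonds are new on this side: C5-C9 joins the former nitrile carbon to the methylene end, and S8-C6 joins sulfur to the carbon that bears the methyl group. C9-C6 drops to a single bond. C5-N2 stands in the ring as a double bond. No bond is drawn as broken outright. Neither formal charge appears in the product. C6 is a stereocentre in the product, drawn as a single configuration, although propene has none. Both reaction energies are taken between the separate, relaxed molecules of the two sides, the reactant side's energy being taken off the product side's; the geometries, the harmonic frequencies and the energies all come from one level, B3LYP-D3(BJ)/def2-SVP in the gas phase; the class is one in which two molecules become one; free energies are for ideal gases at 298.15 K, each species at 1 atm. This step's reaction energy: -47.6 kcal/mol in electronic energy, -29.9 kcal/mol in free energy; the correction is +17.7 kcal/mol. The entropy term alone comes to +14.8 kcal/mol: the product is one molecule where two moved and turned freely, and that motion is now vibration; beside the entropy term stands +2.9 kcal/mol of zero-point energy and thermal enthalpy. Leaving the class aside and counting all 22,021 computed steps in which two molecules become one, none larger than 28 non-hydrogen atoms, the median correction is +18.1 kcal/mol, four in five from +16.1 kcal/mol to +19.7 kcal/mol; for a step whose class is not counted, that gives: electronic reaction energy plus 18.1 kcal/mol, margin 2.0 kcal/mol. That margin comes from the classes counted, most of them cycloadditions, and does not hold for every class: many steps that join two molecules add only about 15 kcal/mol. Within the class, over 792 counted steps, the correction has its median at +17.5 kcal/mol; +16.2 kcal/mol to +18.8 kcal/mol holds four of five; this step lies inside that range. For a further step of the class: add 17.5 kcal/mol to its electronic reaction energy to obtain the one in free energy; margin 1.3 kcal/mol, as far as that range reaches from the median; the margins told here describe the correction's spread, not the reaction energy's accuracy. Worked on this step, the rule by the count of molecules gives -29.5 kcal/mol; computed: -29.9 kcal/mol; 0.4 kcal/mol apart, inside the count's margin of 2.0 kcal/mol. The class's rule yields -47.6 kcal/mol plus 17.5 kcal/mol, that is -30.1 kcal/mol, and leaves 0.2 kcal/mol to the computed -29.9 kcal/mol: inside the class's margin of 1.3 kcal/mol; here the class's rule comes nearer. With the geometries unchanged, a better level, ωB97M-V/def2-TZVP, gives this step an electronic reaction energy of -55.3 kcal/mol.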